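`C[Si](C)(C)[c:8]1[cH:2][cH:9]o[cH:1]1.FC[CH:5]=[O:4]`

As the group on C8 of this ring changes, what else moves along with the barrier to adding the aldehyde across it?

Start from the trimethylsilyl member as drawn: `C[Si](C)(C)[c:8]1[cH:2][cH:9]o[cH:1]1.FC[CH:5]=[O:4]>>C[Si](C)(C)[C:8]1=[CH:2][C@H:9]2O[C@@H:1]1[O:4][C@@H:5]2CF`. The labelled ring partner is `C[Si](C)(C)[c:8]1[cH:2][cH:9]o[cH:1]1`, a five-membered ring running C8, C2, C9, oxygen, C1 and back to C8. The aldehyde partner, `O=CCF`, stays the same in all four members.

Two bonds form in every member: C9-C5 joins ring carbon C9 to the aldehyde carbon, and C1-O4 joins ring carbon C1 to the aldehyde oxygen. The ring oxygen ends up as a bridge between C9 and C1. C5-O4 drops to a single bond, C9-C2 and C8-C1 drop to single bonds, and C2-C8 rises to a double bond. At the transition state the reacting atoms form a ring of six atoms in all four members.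

Only the group on C8 differs. C8 takes no new bond itself. It stands directly beside C1, and two bonds from C9 by way of C2. Silicon sits on C8 in the trimethylsilyl member, bromine in the bromo member `Brc1ccoc1`, a benzene-ring carbon in the phenyl member `c1ccc(-c2ccoc2)cc1`, and oxygen in the methoxy member `COc1ccoc1`. Grouped as drawn, the bromo group is one atom, while the trimethylsilyl, phenyl and methoxy groups each bring carbon atoms of their own. The atom that takes up each new bond is the same throughout.

Three things to check, one at a time, once the barriers are down: the reaction energy, the C9-C5 distance at the transition state, and how evenly the two new bonds grow.

How high is the climb? Note to self: unless something else is named, barriers are counted from the separated molecules and given in electronic energy, in the gas phase, at ωB97M-V/def2-TZVP//B3LYP-D3(BJ)/def2-SVP. Setting two members side by side, the calculation finds that the barrier in electronic energy above the separated molecules at ωB97M-V/def2-TZVP//B3LYP-D3(BJ)/def2-SVP in the gas phase for the bromo member, 21.4 kcal/mol, is higher than that for the trimethylsilyl member, 20.2 kcal/mol. For the other pair, the barrier in electronic energy above the separated molecules at ωB97M-V/def2-TZVP//B3LYP-D3(BJ)/def2-SVP in the gas phase for the methoxy member, 20.9 kcal/mol, is higher than that for the phenyl member, 19.6 kcal/mol. Across all four, the computed barriers span a range of 1.8 kcal/mol between the lowest and the highest value of the barrier in electronic energy above the separated molecules at ωB97M-V/def2-TZVP//B3LYP-D3(BJ)/def2-SVP in the gas phase in the series.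

Now the reaction energy: how does closing the bridged product compare from group to group? Computed for each member, in rising order of the reaction energy in electronic energy between the separate, relaxed molecules of the two sides at ωB97M-V/def2-TZVP//B3LYP-D3(BJ)/def2-SVP in the gas phase: the methoxy member, -7.5 kcal/mol; the phenyl member, -3.9 kcal/mol, and the bromo member, -3.6 kcal/mol, about the same; the trimethylsilyl member, -2.5 kcal/mol.

Next, the bonds. By bond order is meant the Wiberg bond order in the IAO basis, at B3LYP-D3(BJ)/def2-SVP. Where on the path does the transition state stand? In the calculation, the transition state is central in all four members.

How evenly do the two new bonds change? Two of the members come out with a synchronicity of 0.76 at the transition state of the trimethylsilyl member, next to a synchronicity of 0.79 at the transition state of the bromo member. The other two show a synchronicity of 0.78 at the transition state of the phenyl member and a synchronicity of 0.75 at the transition state of the methoxy member.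

And how close has the carbon-carbon contact come? The optimised structures have C9-C5 at 1.84 Å at the transition state of the trimethylsilyl member and C9-C5 at 1.88 Å at the transition state of the bromo member. The remaining pair has C9-C5 at 1.87 Å at the transition state of the phenyl member and C9-C5 at 1.84 Å at the transition state of the methoxy member.

Which of the two new bonds has come further within a given member? C9-C5 is further along than C1-O4 at the transition state of the trimethylsilyl member, and at the transition state of the bromo member, C1-O4 is less advanced than C9-C5. In percentages for the methoxy group, C9-C5 has covered 64% of the way to its product bond order at the transition state of the methoxy member, while C1-O4 has covered 38% of the way to its product bond order. What about the phenyl group, taking both bonds at once? In the calculation, the two forming bonds have made 51% of their change in bond order on average at the transition state of the phenyl member.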